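`N[CH2:5]/[N:9]=[CH:8]\O.[NH:1]=[CH2:7]`

Follow the ring of atoms in which the bonds change: N1, C7, C8, N9, C5 and H5, six atoms that form a ring at the saddle point. You have two molecules to start with, `N[CH2:5]/[N:9]=[CH:8]\O` and the imine `[NH:1]=[CH2:7]`, and they end as one, `N/[CH:5]=[N:9]\[CH:8](O)[CH2:7][NH2:1]`. What has to happen? Read it off the drawings. C8-C7 forms and joins the two molecules. N1-H5 forms, while C5-H5 breaks, so the hydrogen passes from the carbon of one molecule to the nitrogen of the other. C7-N1 drops to a single bond. Around N9 the double bond changes its place: C8-N9 drops to a single bond and C5-N9 rises to a double bond. The whole reaction is `N[CH2:5]/[N:9]=[CH:8]\O.[NH:1]=[CH2:7]>>N/[CH:5]=[N:9]\[CH:8](O)[CH2:7][NH2:1]`.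

The saddle point and the minima on both sides of it were optimised at B3LYP-D3(BJ)/def2-SVP in the gas phase. Every other level you will meet here is a single point on those structures. Now you need a convention, and it is this: energies are given in electronic energy at B3LYP-D3(BJ)/def2-SVP in the gas phase, unless something else is named, and a barrier is counted from the separated molecules.

How high is the barrier, and how does the number depend on the level that is named with it? Take the shifts to begin with, one level after another. Start with the level whose name stands next to that of the geometry's own: in electronic energy in the gas phase, the change from B3LYP-D3(BJ)/def2-SVP to B3LYP/def2-SVP//B3LYP-D3(BJ)/def2-SVP raises the barrier, counted from the separated molecules, by 5.8 kcal/mol. What of the next level? There, in electronic energy in the gas phase, the change from B3LYP-D3(BJ)/def2-SVP to M06-2X/def2-TZVP//B3LYP-D3(BJ)/def2-SVP raises the barrier, counted from the separated molecules, by 7.7 kcal/mol. And the remaining one? Here, in electronic energy in the gas phase, the change from B3LYP-D3(BJ)/def2-SVP to ωB97M-V/def2-TZVP//B3LYP-D3(BJ)/def2-SVP raises the barrier, counted from the separated molecules, by 10.1 kcal/mol.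

With the shifts in your notes, you can write down the barriers themselves in the same order of levels: keeping the structures of the saddle point and of the minima on both sides as B3LYP-D3(BJ)/def2-SVP gave them, the barrier in electronic energy above the separated molecules in the gas phase is 22.6 kcal/mol at B3LYP-D3(BJ)/def2-SVP, 28.4 kcal/mol at B3LYP/def2-SVP, 30.3 kcal/mol at M06-2X/def2-TZVP and 32.7 kcal/mol at ωB97M-V/def2-TZVP.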